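Two bonds have to break in `O=[S@:4]1[CH2:6][CH:7]=[CH:3][C@H:2](c2ccc(Br)cc2)[O:9]1>>O=[S:4]=[O:9].Brc1ccc(/[CH:2]=[CH:3]\[CH:7]=[CH2:6])cc1`: C6-S4 and C2-O9. No new bond appears between atoms that stood apart in the reactant. The reactant is a ring of six atoms, running S4, O9, C2, C3, C7, C6 and back to S4. C2 carries the bromophenyl group, C6 is a methylene end, and S4 carries a second oxygen outside the ring. C3 and C7 form the double bond of the ring, and each of them stays bonded to the other in the diene. The right-hand side holds two molecules: `O=[S:4]=[O:9]`, in which S4 keeps that oxygen and O9, and the diene `[CH2:6]=[CH:7]/[CH:3]=[CH:2]\c1ccc(Br)cc1`, whose chain runs C2, C3, C7, C6 with the bromophenyl group still on C2. The drawn bonds shift accordingly: C7-C3 drops to a single bond, C6-C7 and C3-C2 each rise to a double bond, and O9-S4 rises to a double bond.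

The step drawn here, read from left to right, is a retro-hetero-Diels-Alder loss of sulfur dioxide from a sultine to a diene.

Two matters stay open for the calculation: the place of the transition state on the path and the height of its barrier. The level is B3LYP-D3(BJ)/def2-SVP in the gas phase and the energies are given in electronic energy, unless something else is named; a barrier is counted from the minimum at the reactant end of the path. Bond orders are Wiberg bond orders in the IAO basis and charges are IAO charges. The path runs in one stage.

Where on that path does the transition state lie? The transition state lies at 47% of the stretch of the path in which the bonds change. Judged by how far the bond changes have come, the transition state is central. In the calculation the transition state is endo, its reacting atoms forming a ring of six.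

The atoms S4, C6, C2 and O9 carry the two breaking bonds. How long are C6-S4 and C2-O9 at the transition state? At 47% of the stretch of the path in which the bonds change the electronic energy at B3LYP-D3(BJ)/def2-SVP in the gas phase is 20.0 kcal/mol above the minimum at the reactant end of the path, with C6-S4 at 2.23 Å (bond order 0.44), C2-O9 at 2.01 Å (0.36).

How high is the barrier on this path? The calculation finds a barrier of 20.0 kcal/mol in electronic energy above the minimum at the reactant end of the path at B3LYP-D3(BJ)/def2-SVP in the gas phase. Beside it stands a barrier of 25.8 kcal/mol in electronic energy above the minimum at the reactant end of the path at ωB97M-V/def2-TZVP//B3LYP-D3(BJ)/def2-SVP in the gas phase.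

Then C6-S4 and C2-O9 are again the bonds to look at: at 97% of the stretch of the path in which the bonds change the electronic energy at B3LYP-D3(BJ)/def2-SVP in the gas phase is 10.9 kcal/mol above the minimum at the reactant end of the path, with C6-S4 at 2.73 Å (bond order 0.10), C2-O9 at 2.60 Å (0.04). At 97% of that stretch the path is not yet at its end: the energy there lies 3.0 kcal/mol above the minimum at the product end of the path. The step has a 7.9 kcal/mol reaction energy in electronic energy between the minima at the two ends of the path at B3LYP-D3(BJ)/def2-SVP in the gas phase.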